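Start at the methoxymethyl end of `COC[C@@]12CC[C:1](=[O:6])[C@]1(OC)[C@H]2[C@@]1(C)O[C@@H]1CC=C(C)C.[IrH+:4]<-1<-2<-3<-4<-5([O:7]CC[NH:3]5C)<-[c]5([c]1([c-]4(C)[c]3(C)[c]52C)C)C>>COC[C@@]12CC[C@@H:1]([OH:6])[C@]1(OC)[C@H]2[C@@]1(C)O[C@@H]1CC=C(C)C.[Ir+:4]1<-2<-3<-4<-5([N:3](CC[O:7]1)C)<-[c-]1([c]5(C)[c]4(C)[c]3([c]12C)C)C`. That group sits on a ring-fusion carbon of a cyclopropane fused to a cyclopentanone. The neighbouring fusion carbon carries a methoxy group and is bonded to the ketone carbon C1, which has a double bond to O6. The third cyclopropane carbon bears an epoxide, and the epoxide in turn holds a methyl group and a prenyl chain. Now cross to the second molecule and walk in to the metal: N3 carries a methyl group and H3, an ethylene bridge joins it to O7, and both N3 and O7 sit on Ir4, which also holds H4. The ligands on Ir4 at the start include pentamethylcyclopentadienyl and an amino alkoxide. The whole is neutral, as the charges drawn on the metal and on its ring cancel. What happens here is the reduction of a carbonyl group by an iridium hydride and the amine bound beside it. As drawn, C1-H4 and O6-H3 form while Ir4-H4 and N3-H3 break. In the end structure C1 is a secondary alcohol carbon and a drawn stereocentre, and Ir4 keeps its ring, N3 and O7. The two molecules lie together as one complex at the start and at the end. Geometries and energies were produced by OrbMol v2, a neural network potential.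

Notes to self, what the drawing leaves open. How far have the two hydrogens travelled at the top of the climb? Does each one cross in line with its donor and acceptor atoms? How does the carbonyl stretch along the way? Does the chelate stay on the metal, and what happens to its arms? And what does the whole step cost?

Now the three points. In the first minimum Ir4-H4 is 1.59 Å, at the transition state 1.96 Å. In the first minimum N3-H3 is 1.02 Å, at the saddle point 1.14 Å. At the saddle point C1-H4 is 1.22 Å, in the second minimum 1.10 Å. At the transition state the hydride lies nearer to carbon than to the metal but still bridges both, and the proton is on the move. No length is given for O6-H3 in the transition state, where the method is less sure. In the second minimum O6-H3 is 0.98 Å. The angle Ir4-H4-C1 is 156° at the saddle, and the angle N3-H3-O6 measures 172° in the transition state. O6-C1 is 1.21 Å in the first minimum, 1.32 Å at the saddle and 1.41 Å in the second minimum. Ir4-N3 moves from 2.16 Å through 2.11 Å in the transition state to 1.96 Å. Ir4-O7 passes from 2.06 Å through 2.00 Å at the saddle to 1.97 Å.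

On to the energies. OrbMol v2 was fitted to ωB97M-V/def2-TZVPD, and a small network taught at that level on like steps corrected its electronic energies. Zero-point energy is missing from the electronic energies, and a hydrogen moves in this step. Energies are gas-phase electronic energy, counted from the starting minimum. The climb from the start costs a barrier that comes to 22.4 kcal/mol. One conformer and arrangement of the partners was followed, and a lower one is not ruled out. The second minimum sits 6.4 kcal/mol above the first, leaving an activation barrier of 16.0 kcal/mol for the way back. This is a single step of the cycle, from a complex treated as already formed.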